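`COc1ccc([C:1]#[N+:8][O-:3])cc1.C[C:6]#[C:2]Br`

Two bonds have to be made, C1-C6 and O3-C2, in the reaction `COc1ccc([C:1]#[N+:8][O-:3])cc1.C[C:6]#[C:2]Br>>COc1ccc(-[c:1]2[n:8][o:3][c:2](Br)[c:6]2C)cc1`. The drawing marks no bond as broken: C1-N8, N8-O3 and C6-C2 join the same atoms on both sides of the arrow. Check the atoms one at a time. In the nitrile oxide `COc1ccc([C:1]#[N+:8][O-:3])cc1`, C1 carries the methoxyphenyl ring and a triple link to N8, N8 bears the formal positive charge, and O3 bears the formal negative charge. In the alkyne `C[C:6]#[C:2]Br`, C6 carries the methyl group, C2 carries the bromine, and C6-C2 is drawn triple. The drawing pairs C1 with C6 and O3 with C2; a pairing of C1 with C2 gives another compound and is no part of this step. The product `COc1ccc(-[c:1]2[n:8][o:3][c:2](Br)[c:6]2C)cc1` carries a five-membered ring absent from both starting molecules. That ring runs C1, N8, O3, C2, C6 and back to C1, with the methoxyphenyl ring still on C1, the bromine still on C2 and the methyl group still on C6. The formal charges on N8 and O3 are gone from its drawing.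

The step drawn here, read from left to right, is a 1,3-dipolar cycloaddition of a nitrile oxide to an alkyne.

So much the drawing settles. It says nothing about the path between its two sides, and that is a matter for the calculation. Every number from here on needs its terms stated in advance. One convention covers the energies: the setting, unless another is named: electronic energy, B3LYP-D3(BJ)/def2-SVP, the gas phase, with a barrier measured from the complex of the two partners. Another covers the bonds: charges are IAO charges and bond orders are Wiberg bond orders in the IAO basis.

Where does the transition state lie? 25% of the stretch of the path in which the bonds change lies before the transition state. How far have the bond changes come at that saddle point? Judged by how far the bond changes have come at the transition state, 19% on average (under 40% early, over 60% late), the transition state is early; the per cent of the stretch says where it lies on the way, which is another measure. What separates C1 from C6, and O3 from C2, there? Once 25% of the stretch of the path in which the bonds change lies behind, the electronic energy at B3LYP-D3(BJ)/def2-SVP in the gas phase has come to 19.8 kcal/mol above the complex of the two partners; C1-C6 measures 2.28 Å (bond order 0.24), O3-C2 measures 2.28 Å (0.20). How high is the barrier at each of two levels? The path carries a barrier of 19.8 kcal/mol above the complex of the two partners, in electronic energy at B3LYP-D3(BJ)/def2-SVP in the gas phase. Beside it stands a barrier of 21.9 kcal/mol above the complex of the two partners, in electronic energy at ωB97M-V/def2-TZVP//B3LYP-D3(BJ)/def2-SVP in the gas phase.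

Along the path the bonds change in one stage. What do C1-C6 and O3-C2 measure further along the stretch? Once 96% of the stretch of the path in which the bonds change lies behind, the electronic energy at B3LYP-D3(BJ)/def2-SVP in the gas phase has come to 52.8 kcal/mol below the complex of the two partners; C1-C6 measures 1.51 Å (bond order 1.13), O3-C2 measures 1.48 Å (1.01). The path goes on beyond the point at 96% of that stretch: the energy there is still 21.1 kcal/mol above the minimum at the product end of the path. The step carries a -73.9 kcal/mol reaction energy between the minima at the two ends of the path, in electronic energy at B3LYP-D3(BJ)/def2-SVP in the gas phase.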